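`CC[N+:4](=[CH2:1])[O-:9].NC(=O)[CH:2]=[CH2:6]>>CC[N:4]1[CH2:1][CH2:6][C@@H:2](C(N)=O)[O:9]1`

`c1ccc([N+:4](=[CH2:1])[O-:9])cc1.NC(=O)[CH:2]=[CH2:6]>>NC(=O)[C@H:2]1[O:9][N:4](c2ccccc2)[CH2:1][CH2:6]1`

Taken from left to right as drawn, each of the two reactions is a 1,3-dipolar cycloaddition of a nitrone to an alkene.

The same alkene stands on the left-hand side of both reactions: C6 is a terminal methylene carbon, C2 carries the carbamoyl group, and a double bond joins the two. Beside it stands the nitrone, where the methylene carbon C1 is double-bonded to N4, and N4, with a formal positive charge, holds O9, with a formal negative charge. The right-hand side of each reaction is one molecule, a five-membered ring running N4, C1, C6, C2, O9 and back to N4, and the formal charges are gone. Two bonds are new in that ring: C1-C6 forms, and O9-C2 forms. C1-N4 drops to a single bond, and so does C6-C2. Nothing leaves either reaction; every atom of the left-hand side ends up in the ring or on it. The one group changed is the one on N4: the ethyl member has an ethyl group there, and the phenyl member has a phenyl group. On each side that group is bonded directly to N4, itself an atom whose bonds change, and C1 and O9 stand next to N4.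

Either member's reaction energy is a difference between the separate, relaxed molecules of the two sides: right-hand side less left-hand side; a difference of 1.0 kcal/mol or less is too close to call; above that, the lower reaction energy is the more negative or less positive one; the same structures, those optimised at B3LYP-D3(BJ)/def2-SVP, are used at both levels; the reaction energies compared are electronic ones, for the gas phase.

The reaction energies at B3LYP/def2-SVP are -28.2 kcal/mol (the ethyl member) and -32.5 kcal/mol (the phenyl member); the phenyl member's reaction energy is the lower of the two, by 4.3 kcal/mol.

At B3LYP-D3(BJ)/def2-SVP the ethyl member shows a reaction energy of -34.3 kcal/mol, the phenyl member one of -39.9 kcal/mol: a difference of 5.6 kcal/mol, and the phenyl member lies lower.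

The difference, the phenyl member's reaction energy less the ethyl member's, is what a formal exchange would cost or give: the phenyl member's reaction forwards together with the ethyl member's backwards.

The ethyl member's reaction energy shifts by -6.1 kcal/mol between B3LYP/def2-SVP and B3LYP-D3(BJ)/def2-SVP; the phenyl member's shifts by -7.4 kcal/mol; with its sign, the difference is -4.3 kcal/mol before and -5.6 kcal/mol after the change, 1.3 kcal/mol apart.

For 542 counted pairs from 654 reactions of the class, signs aside, the median is 7.2 kcal/mol for a reaction energy's shift and 0.6 kcal/mol for a difference's change, and 1.2 kcal/mol bounds the change in eight pairs out of ten; a lower member is named at B3LYP/def2-SVP in 382 pairs; at B3LYP-D3(BJ)/def2-SVP that member stays lower in 344, gives way in 2, and the call is too close in 36; the pairs counted for the class include this pair.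

For a pair of the class that was not counted, take the difference as it stands at B3LYP/def2-SVP and use that value at B3LYP-D3(BJ)/def2-SVP: eight pairs out of ten stay within 1.2 kcal/mol; of the 382 ranked pairs the ranking survives in 344; one reaction energy alone shifts by 7.2 kcal/mol in the median, at least double the 0.6 kcal/mol of a difference; what is measured is the change of level, not the error of either level.

Held against that rule, this pair's difference changes by 1.3 kcal/mol, outside the rule's 1.2 kcal/mol; the ranking is the same both times: the phenyl member lies lower at B3LYP/def2-SVP and at B3LYP-D3(BJ)/def2-SVP.

How often such an estimate holds was counted on some computed cases of the class; for further cases it may hold less often.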